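Take the two reactants side by side, `C/[CH:1]=[CH:3]\[CH:6](O)[OH:9]` and `C/[CH:1]=[C:3](/C)[CH:6](O)[OH:9]`, and read what sits where. C1 carries a methyl group and a double bond to C3. C6 carries two hydroxyl groups, and the oxygen of one of them, O9, is the atom on the move. What happens to it? Here is the hydrogen member with its labels: `C/[CH:1]=[CH:3]\[CH:6](O)[OH:9]>>C[C@H:1]([OH:9])/[CH:3]=[CH:6]/O`. You can follow it atom by atom: C1-O9 forms, C6-O9 breaks, C3-C1 drops to a single bond and C6-C3 rises to a double bond. The other hydroxyl group stays on C6. At the transition state the reacting atoms C1, C3, C6 and O9 form a ring of four atoms.

What has been changed between the two reactions? One group, the one on C3: a hydrogen in the hydrogen member, a methyl group in the methyl member. No bond forms or breaks at C3. It stands next to C1 and next to C6, in the middle of the three carbons.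

What does that lead one to expect? The forecaster pictured a partly positive allyl-like fragment across C1, C3 and C6 at the transition state. The forecaster reasoned that the methyl group would release electrons into this fragment and help both of its ends, which is probably mistaken, since a methyl group on the middle carbon of an allyl unit does little to stabilise positive charge at the ends. The forecaster argued that the methyl group would also stabilise the reactant alkene and stand close to the moving oxygen. The forecaster judged that electron release would outweigh these effects. The forecaster concluded that the methyl member would have the lower barrier by a small gap.

Time for the energies: the level is ωB97M-V/def2-TZVP//B3LYP-D3(BJ)/def2-SVP in the gas phase and the energies are given in electronic energy, unless something else is named; a barrier is counted from the minimum at the reactant end of the path. On the ordering of the two members: the blind forecast that the methyl member would have the lower barrier does not hold: the barrier in electronic energy above the minimum at the reactant end of the path at ωB97M-V/def2-TZVP//B3LYP-D3(BJ)/def2-SVP in the gas phase for the hydrogen member, 64.2 kcal/mol, is lower than that for the methyl member, 66.0 kcal/mol. The blind forecast of 1.5 kcal/mol for the gap by which the methyl member would lie below the other, both barriers taken in electronic energy above the minimum at the reactant end of the path at ωB97M-V/def2-TZVP//B3LYP-D3(BJ)/def2-SVP in the gas phase, came out 3.3 kcal/mol too large. Set the two members next to each other and the barrier in electronic energy above the minimum at the reactant end of the path at ωB97M-V/def2-TZVP//B3LYP-D3(BJ)/def2-SVP in the gas phase of the methyl member lies 1.8 kcal/mol above that of the hydrogen member.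

What do the two transition states look like? A word on terms before you compare them: by bond order is meant the Wiberg bond order in the IAO basis, by charge the IAO charge, at B3LYP-D3(BJ)/def2-SVP. Take the breaking bond and the forming bond in turn, one member at a time. C6-O9 is further along than C1-O9 at the transition state of the hydrogen member. And the methyl group's case? At the transition state of the methyl member, C1-O9 is less advanced than C6-O9. How do the shares and the charges compare? The two members are about the same in the share of its change in bond order that C1-O9 has made, the share of its change in bond order that C6-O9 has made, the charge on C1, the charge on C6 and the charge on O9, all at the transition state. Where on the path does the saddle point stand? The transition state is central in both members.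

Where does the step end? The reaction energy in electronic energy between the minima at the two ends of the path at ωB97M-V/def2-TZVP//B3LYP-D3(BJ)/def2-SVP in the gas phase for the methyl member, 2.4 kcal/mol, is higher than that for the hydrogen member, 0.7 kcal/mol.

How far does the effect hang on the level? Look at the same pair at the level of the geometry. The hydrogen member shows a 63.6 kcal/mol barrier in electronic energy above the minimum at the reactant end of the path at B3LYP-D3(BJ)/def2-SVP in the gas phase for the hydrogen member. The methyl member comes to a 65.6 kcal/mol barrier in electronic energy above the minimum at the reactant end of the path at B3LYP-D3(BJ)/def2-SVP in the gas phase for the methyl member.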